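Student: Which bonds have to be made and broken in `[N-:6]=[N+:8]=[O:3].CC(=O)[C:5]1=[CH:7]C(=O)C=CC1=O>>CC(=O)[C@:5]12C(=O)C=CC(=O)[C@H:7]1[N:6]=[N:8][O:3]2`, and what does the calculation say of this step?

Tutor: Two bonds have to be made, O3-C5 and N6-C7, and no pair of atoms bonded on the left stands apart on the right. The step drawn here, read from left to right, is a 1,3-dipolar cycloaddition of nitrous oxide to an alkene. The left side holds two molecules. Nitrous oxide is a chain of three atoms with N8 in the middle, N6 at one end and O3 at the other, drawn with a negative charge on N6 and a positive charge on N8. Its partner is a benzoquinone, a six-membered ring with two ring carbonyl groups, and the alkene that reacts is C5-C7. C5 carries an acetyl group and is bonded to one ring carbonyl carbon. C7 carries a hydrogen and is bonded to the other ring carbonyl carbon. The right side holds one molecule, with no formal charges. The oxygen end of the chain is now bonded to C5, and the nitrogen end to C7. C5-C7 drops to a single bond, and O3-N8 drops to a single bond. C5, C7, N6, N8 and O3 make up a new five-membered ring, which shares C5-C7 with the six-membered ring. C5 and C7 are both drawn as stereocentres.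

Reaction energies are differences between the separate, relaxed molecules of the two sides; the geometries come from B3LYP-D3(BJ)/def2-SVP and stay the same at both levels; the energies are electronic, in the gas phase. For this step the calculation gives a reaction energy of 3.4 kcal/mol at B3LYP-D3(BJ)/def2-SVP and of -2.8 kcal/mol at ωB97M-V/def2-TZVP: the reaction energy shifts by -6.2 kcal/mol; so the reaction energy changes sign with the level. Over 152 counted steps of this class, the median shift is -5.0 kcal/mol, with eight of ten between -6.2 kcal/mol and -3.9 kcal/mol; this step is among those counted and lies at the lower end of that span. On a further step of the class, take 5.0 kcal/mol off its reaction energy at B3LYP-D3(BJ)/def2-SVP to estimate the one at ωB97M-V/def2-TZVP; 1.2 kcal/mol is the margin (how far that span reaches from its median); the margin tells how well the one level can stand in for the other in this class, not how accurate either is. This step by the rule: 3.4 kcal/mol less 5.0 kcal/mol comes to -1.6 kcal/mol; at ωB97M-V/def2-TZVP the calculation gives -2.8 kcal/mol, a gap of 1.2 kcal/mol, inside the margin.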